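How close can you get to the barrier and the transition state of this step from the drawing alone?

Let us begin with what the forecaster had. It could see the structures, the changing bonds, the level and the medium, and it could see no number from the calculation. As drawn, the reaction is `CS[CH:8]=[C:2]=O.CC(C)(C)OC[CH:7]=[O:4]>>CS[C@H:8]1[C:2](=O)[O:4][C@H:7]1COC(C)(C)C`. The step drawn here, read from left to right, is a [2+2] cycloaddition of a ketene with a carbonyl compound to a beta-lactone. Partner A is `CS[CH:8]=[C:2]=O`, which bears C2 and C8, and partner B is `CC(C)(C)OC[CH:7]=[O:4]`, which bears O4 and C7.

Read the drawing slowly. C8 carries the methylthio group and is doubly bonded to C2, the middle carbon of the ketene. C7 is the aldehyde carbon, doubly bonded to O4, and it carries the tert-butoxymethyl group. The new bonds are C8-C7 and C2-O4. In the drawing, C8-C2 drops to a single bond and C7-O4 drops to a single bond. The product holds a four-membered ring.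

Now follow the forecaster's thinking. The forecaster reasoned that the nucleophilic oxygen O4 would attack the electrophilic carbon C2. It argued that C8 and C7 would pair up only once charge had begun to flow through the forming carbon-oxygen bond. The carbon-oxygen distance at the transition state should therefore be clearly shorter than the carbon-carbon distance. The forecaster thought the methylthio group on C8 would lower the barrier somewhat. It judged that the tert-butoxymethyl group on C7 would have only a small effect. The forecaster assumed that both partners would have to reorganise their pi systems in one step. It concluded that the barrier would come mainly from this reorganisation, with no catalyst to help. It also concluded that the transition state would be central, about midway along the path.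

Now for the saddle point itself, which has a single imaginary frequency of 442i cm-1. The path has a single stage.

Take the carbon-carbon contact, where the optimised structure has C8-C7 measuring 2.27 Å at the transition state. The forecast of 2.30 Å for C8-C7 came out 0.03 Å too long, which counts as a hit.

Then comes the carbon-oxygen contact, where the calculation places C2-O4 measuring 1.87 Å. The forecast of 1.80 Å for C2-O4 came out 0.07 Å too short, which counts as a hit.

The closed ring has C8-C7 measuring 1.55 Å at the product end of the path and C2-O4 measuring 1.37 Å.

How far have the bonds travelled by the saddle point? Charges are IAO charges and bond orders are Wiberg bond orders in the IAO basis, at B3LYP-D3(BJ)/def2-SVP. The structure there shows a C8-C7 bond order of 0.28 at the transition state and a C2-O4 bond order of 0.37. The two old bonds stand at a C8-C2 bond order of 1.36 and a C7-O4 bond order of 1.42. Put as progress, C8-C7 stands at 29% of its change in bond order, and C2-O4 stands at 35% of its change in bond order. On average the two forming bonds stand at 32% of their change in bond order, with a synchronicity of 0.90 at the transition state. The blind forecast that the transition state would be central does not hold: the saddle point is early.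

Turning to the motion across the saddle point, C8-C7 makes up 23% of the stretching of the two forming bonds in the imaginary mode, and C2-O4 makes up 77% of the stretching of the two forming bonds in the imaginary mode. Between the partners, partner A has given up 0.05 e of charge at the transition state, and partner B has taken up 0.05 e of charge at the transition state.

Look at the frontier orbitals as well. Partner A offers the HOMO of partner A at -6.5 eV at B3LYP-D3(BJ)/def2-SVP and the LUMO of partner A at -1.4 eV at B3LYP-D3(BJ)/def2-SVP. Partner B offers the HOMO of partner B at -7.1 eV at B3LYP-D3(BJ)/def2-SVP and the LUMO of partner B at -0.8 eV at B3LYP-D3(BJ)/def2-SVP. Across the pair, the gap from the HOMO of partner A to the LUMO of partner B at B3LYP-D3(BJ)/def2-SVP, 5.7 eV, and the gap from the HOMO of partner B to the LUMO of partner A at B3LYP-D3(BJ)/def2-SVP, 5.6 eV, are about the same.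

What does all of this cost? What follows is electronic energy at ωB97M-V/def2-TZVP on geometries from B3LYP-D3(BJ)/def2-SVP in the gas phase wherever nothing else is named, with each barrier counted from the separated molecules. The step as a whole carries a -33.8 kcal/mol reaction energy in electronic energy between the separate, relaxed molecules of the two sides at ωB97M-V/def2-TZVP//B3LYP-D3(BJ)/def2-SVP in the gas phase.

The saddle point can be split into distortion and interaction. The 19.5 kcal/mol of electronic energy to distort partner A, the 6.4 kcal/mol of electronic energy to distort partner B and the electronic interaction energy of -11.0 kcal/mol between them add up to the barrier of 14.9 kcal/mol in electronic energy above the separated molecules at B3LYP-D3(BJ)/def2-SVP in the gas phase.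

The climb itself comes out as a 20.5 kcal/mol barrier in electronic energy above the separated molecules at ωB97M-V/def2-TZVP//B3LYP-D3(BJ)/def2-SVP in the gas phase. The blind forecast of 33.0 kcal/mol for the barrier in electronic energy above the separated molecules at ωB97M-V/def2-TZVP//B3LYP-D3(BJ)/def2-SVP in the gas phase came out 12.5 kcal/mol too high.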